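`[N-:4]=[N+:2]=[O:8].CC(C)(C)O[CH:6]=[C:7](C)C`

What sits on the reacting atoms? C6 carries one hydrogen and the oxygen of a tert-butoxy group, and C7 carries two methyl groups. The other molecule is a bare chain of three atoms, with N2 in the middle and N4 and O8 at its ends. The reaction as drawn is `[N-:4]=[N+:2]=[O:8].CC(C)(C)O[CH:6]=[C:7](C)C>>CC(C)(C)O[C@@H:6]1[O:8][N:2]=[N:4][C:7]1(C)C`.

As drawn, from left to right, this step is a 1,3-dipolar cycloaddition of nitrous oxide to an alkene.

Which bonds must change? O8-C6 and N4-C7 form, and a ring of five atoms closes. C6-C7 drops to a single bond, and O8-N2 drops to a single bond.

What would one predict from the structures? The forecaster reasoned that the chain would be a reluctant partner because bending it would cost a lot before the new bonds paid back. It expected the tert-butoxy group to trim the barrier by raising the highest occupied orbital of the alkene. The forecaster argued that the methyl groups and the tert-butoxy group would hinder the approach. The forecaster thought that spending two pi bonds on two sigma bonds should release energy. It reasoned that the weak nitrogen-oxygen single bond in the ring would erode that gain.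

How high is the barrier?

Unless the sentence names something else, read every energy as electronic energy at ωB97M-V/def2-TZVP on geometries from B3LYP-D3(BJ)/def2-SVP in the gas phase and every barrier as measured from the separated molecules.

The calculation arrives at a barrier that comes to 25.9 kcal/mol in electronic energy above the separated molecules at ωB97M-V/def2-TZVP//B3LYP-D3(BJ)/def2-SVP in the gas phase. As for this quantity, the blind forecast of 25.0 kcal/mol for the barrier in electronic energy above the separated molecules at ωB97M-V/def2-TZVP//B3LYP-D3(BJ)/def2-SVP in the gas phase lies 0.9 kcal/mol under the calculated value and counts as a hit.

What do other kinds of energy make of the same saddle point? The vibrational ground state enters with a barrier that comes to 26.9 kcal/mol in electronic energy with zero-point energy above the separated molecules at ωB97M-V/def2-TZVP//B3LYP-D3(BJ)/def2-SVP in the gas phase. Thermal terms bring a barrier that comes to 26.1 kcal/mol in enthalpy above the separated molecules at ωB97M-V/def2-TZVP//B3LYP-D3(BJ)/def2-SVP in the gas phase. The free energy stands at a barrier that comes to 38.5 kcal/mol in free energy (harmonic, 1 atm) above the separated molecules at ωB97M-V/def2-TZVP//B3LYP-D3(BJ)/def2-SVP in the gas phase.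

The treatment of low modes after Grimme gives each vibration an entropy between that of a harmonic oscillator and that of a free rotor, closer to the rotor the softer the vibration, while zero-point energy and enthalpy stay harmonic. Applied here, it yields a barrier that comes to 38.5 kcal/mol in free energy (low modes after Grimme, 1 atm) above the separated molecules at ωB97M-V/def2-TZVP//B3LYP-D3(BJ)/def2-SVP in the gas phase. The standard state comes last, with a barrier that comes to 36.6 kcal/mol in free energy (low modes after Grimme, 1 M) above the separated molecules at ωB97M-V/def2-TZVP//B3LYP-D3(BJ)/def2-SVP in the gas phase.

Where does the count start? The separated molecules are one zero, and the complex that the two partners form is another. That second zero places the saddle point at a barrier that comes to 30.4 kcal/mol in electronic energy above the complex of the two partners at ωB97M-V/def2-TZVP//B3LYP-D3(BJ)/def2-SVP in the gas phase. The corresponding free-energy figure is a barrier that comes to 32.3 kcal/mol in free energy (low modes after Grimme, 1 M) above the complex of the two partners at ωB97M-V/def2-TZVP//B3LYP-D3(BJ)/def2-SVP in the gas phase. Counted from the complex of the two partners the barrier in electronic energy at B3LYP-D3(BJ)/def2-SVP in the gas phase is 6.1 kcal/mol higher than counted from the separated molecules. One caution: in a basis of this size each partner borrows the other's basis functions once the two are close, which lowers the complex and the transition state by a few kcal/mol against the separated molecules (basis-set superposition).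

Where does the step lead? The calculation has a reaction energy of -18.6 kcal/mol in electronic energy between the separate, relaxed molecules of the two sides at ωB97M-V/def2-TZVP//B3LYP-D3(BJ)/def2-SVP in the gas phase. The blind forecast of -18.0 kcal/mol for the reaction energy in electronic energy between the separate, relaxed molecules of the two sides at ωB97M-V/def2-TZVP//B3LYP-D3(BJ)/def2-SVP in the gas phase lies 0.6 kcal/mol over the calculated value and counts as a hit. The path itself ends with a reaction energy of -14.1 kcal/mol in electronic energy between the minima at the two ends of the path at ωB97M-V/def2-TZVP//B3LYP-D3(BJ)/def2-SVP in the gas phase. The geometry method alone has a reaction energy of -6.6 kcal/mol in electronic energy between the minima at the two ends of the path at B3LYP-D3(BJ)/def2-SVP in the gas phase.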